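Drawn with its labels, the step is `c1[n:5]cc(C(=O)NC)cc1/C=C/c1c(cccc1)C.c1cc(ccc1F)[CH2:1][Br:9]>>c1c(cc(/C=C/c2ccccc2C)c[n+:5]1[CH2:1]c1ccc(F)cc1)C(NC)=O.[Br-:9]`. On the substrate, N5 is a ring nitrogen with a hydrogen-bearing ring carbon on either side; the methylamide group and the alkenyl arm with its methylphenyl ring stand on the ring carbons beyond those two, one on each flank. On the fluorobenzyl bromide, C1 is a methylene carbon that bears Br9 and the benzene ring, and the fluorine stands across that ring from the carbon carrying C1. Between the two sides, N5-C1 forms and C1-Br9 breaks; in the product N5 carries a formal positive charge and Br9 stands as bromide. The step is a substitution of halide by a pyridine-type ring nitrogen.

How high is the saddle point of this step, what does that figure become when the kind of energy changes, and what does it become when the zero of the count moves? In this discussion, energies are gas-phase electronic energy, measured from the isolated molecules, where nothing else is named. Behind both geometries and energies stands the neural network potential OrbMol v2. The calculation finds for this step a barrier of 22.5 kcal/mol above the separated molecules, in electronic energy. One starting conformer stands behind the barrier.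

The next kind of energy on hand is free energy. The treatment of low modes after Grimme gives each vibration an entropy between that of a harmonic oscillator and that of a free rotor, closer to the rotor the softer the vibration, and it leaves zero-point energy and enthalpy harmonic. The barrier from the isolated molecules goes up by 15.1 kcal/mol when free energy (low modes treated after Grimme, 298 K, 1 atm) replaces electronic energy. The computed figure for the step is then a barrier of 37.6 kcal/mol above the separate molecules, in free energy.

From where is the barrier counted? Two partners offer two zeros. From the partners' complex the electronic barrier is 6.5 kcal/mol higher than from the separate molecules. The saddle point stands at a barrier of 29.0 kcal/mol above the complex of the two partners, in electronic energy. For that same zero, the free-energy figure is a barrier of 30.4 kcal/mol above the partners' complex, in free energy. The potential mimics ωB97M-V with def2-TZVPD.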